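`COc1c[n:2][c:1]([N:4]=[N+:3]=[N-:7])s1>>COc1c[n:2]2[c:1](s1)[n:4][n:3][n:7]2`

`Fc1c[n:2][c:1]([N:4]=[N+:3]=[N-:7])s1>>Fc1c[n:2]2[n:7][n:3][n:4][c:1]2s1`

The two reactions shown share their class: either one, taken from left to right as drawn, is an azide-tetrazole ring closure.

A single group separates the two reactions: the methoxy member carries a methoxy group on the ring carbon where the fluoro member carries a fluoro group. On the left-hand side of each stands one molecule, a five-membered ring of sulfur, nitrogen and three carbons, with an open azide chain of N4, N3 and N7 attached at C1, the ring carbon between sulfur and N2. On the right-hand side stands again one molecule, in which that chain has closed onto the ring nitrogen. It consists of two fused five-membered rings, the starting ring and a tetrazole ring. The new bond in both reactions is N2-N7, and no bond of the left-hand side is gone. C1-N4, a single bond on the left-hand side, gains double-bond character in the tetrazole ring. The formal charges of the azide, positive on N3 and negative on N7, are absent on the right-hand side. The changed group sits further off, on both sides of both reactions: sulfur stands between its ring carbon and C1, and the hydrogen-bearing ring carbon stands between its ring carbon and N2.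

Reactants and products keep the structures optimised at B3LYP-D3(BJ)/def2-SVP, at whichever level their energy is computed; gas phase and electronic energy are common to the four reaction energies; both reaction energies are defined alike: the difference between the reactant and the product, each at its lowest located minimum, with the left-hand side subtracted; lower means further towards the negative; at 1.0 kcal/mol or less apart, two reaction energies are too close to call.

At B3LYP-D3(BJ)/def2-SVP, 4.6 kcal/mol is computed as the reaction energy of the methoxy member, 6.6 kcal/mol as that of the fluoro member: a difference of 2.0 kcal/mol, and the methoxy member lies lower.

For the reaction energy at B3LYP-D3(BJ)/def2-TZVP the calculation returns 4.4 kcal/mol for the methoxy member and 6.3 kcal/mol for the fluoro member: the methoxy member is lower in reaction energy by 1.9 kcal/mol.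

Subtracting the methoxy member's reaction energy from the fluoro member's gives the energy of a formal exchange: the fluoro member's reaction forwards, the methoxy member's backwards.

From B3LYP-D3(BJ)/def2-SVP to B3LYP-D3(BJ)/def2-TZVP, -0.2 kcal/mol is the shift of the methoxy member's reaction energy and -0.3 kcal/mol that of the fluoro member's; the difference between the two changes by 0.1 kcal/mol, from +2.0 kcal/mol to +1.9 kcal/mol.

The count for this class covers 447 pairs built from 391 reactions: signs aside, the median is 0.1 kcal/mol for a reaction energy's shift and 0.1 kcal/mol for a difference's change, and 0.3 kcal/mol bounds the change in eight pairs out of ten; a lower member can be named at B3LYP-D3(BJ)/def2-SVP in 162 pairs: at B3LYP-D3(BJ)/def2-TZVP the same member is lower in 153, the other in none, and the call is too close in 9; this pair was itself counted for the class.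

Looking ahead to the next pair of this class, the difference at B3LYP-D3(BJ)/def2-SVP serves as the estimate at B3LYP-D3(BJ)/def2-TZVP, to within 0.3 kcal/mol eight times out of ten; the lower member stays the lower in 153 of 162 pairs that can be ranked; here the difference is no steadier than a single reaction energy, whose median shift is 0.1 kcal/mol against 0.1 kcal/mol; agreement between the two settings is counted; the accuracy of either level is a separate matter.

Carried over unchanged, this pair's difference would be off by 0.1 kcal/mol, within the 0.3 kcal/mol allowed; and the methoxy member keeps the lower reaction energy from B3LYP-D3(BJ)/def2-SVP to B3LYP-D3(BJ)/def2-TZVP.

How often such an estimate holds was counted on some computed cases of the class; for further cases it may hold less often.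

B3LYP-D3(BJ)/def2-TZVP puts the reaction energies too high: on the same geometries ωB97M-V/def2-TZVP gives -2.6 kcal/mol for the methoxy member and -0.6 kcal/mol for the fluoro member. Whether the step for the methoxy member is uphill or downhill therefore depends on the level.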